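`[CH:8]#[N+:3][S-:9].COC(=O)[C:1](SC)=[CH2:4]`

Two bonds have to be made here, C8-C4 and S9-C1. Keep both in view from the start. Here is the reaction as drawn: `[CH:8]#[N+:3][S-:9].COC(=O)[C:1](SC)=[CH2:4]>>COC(=O)[C@:1]1(SC)[S:9][N:3]=[CH:8][CH2:4]1`.

Take the left partner first. `[CH:8]#[N+:3][S-:9]` is a chain of three heavy atoms, with C8 carrying the hydrogen, N3 in the middle with its formal positive charge, and S9 at the other end with its formal negative charge. Now the right partner, `[CH2:4]=[C:1](SC)C(=O)OC`. Its double bond runs between C4, a methylene end, and C1, and C1 also bears the ester group and the methylthio group. The labels tell you the pairing: C8 joins C4, and S9 joins C1.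

Now read the product, `COC(=O)[C@@:1]1(SC)[CH2:4][CH:8]=[N:3][S:9]1`. It carries a five-membered ring. Walk round it and you meet C1, S9, N3, C8, C4 and then C1 again. In that drawing C4-C1 drops to a single bond. C8-N3 is drawn triple on the left and double on the right. C1 keeps the ester group and the methylthio group, and it is now a ring carbon. As drawn, from left to right, this step is a 1,3-dipolar cycloaddition of a nitrile sulfide to an alkene.

Two conventions, and then we walk the path. By bond order is meant the Wiberg bond order in the IAO basis. What follows is electronic energy at B3LYP-D3(BJ)/def2-SVP in the gas phase wherever nothing else is named, with each barrier counted from the complex of the two partners.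

Where does the transition state lie? The transition state lies at 19% of the stretch of the path in which the bonds change. Judged by how far the bond changes have come, the transition state is early. And how high does it stand? The calculation gives a barrier in electronic energy above the complex of the two partners at B3LYP-D3(BJ)/def2-SVP in the gas phase that comes to 8.4 kcal/mol. Right beside that comes a barrier in electronic energy above the complex of the two partners at ωB97M-V/def2-TZVP//B3LYP-D3(BJ)/def2-SVP in the gas phase that comes to 13.8 kcal/mol.

Now put your eye on the two atom pairs that are joining, C8 with C4 and S9 with C1: at 25% of the stretch of the path in which the bonds change the electronic energy at B3LYP-D3(BJ)/def2-SVP in the gas phase is 7.6 kcal/mol above the complex of the two partners, with C8-C4 at 2.03 Å (bond order 0.45), S9-C1 at 3.13 Å (0.18).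

Do the two new bonds change together or one after the other? Along the path C8-C4 changes before S9-C1. C8-C4 reaches half of its change at 27% of the stretch of the path in which the bonds change, and S9-C1 reaches half of its change at 61% of that stretch. And at the transition state itself? At the transition state, S9-C1 is less advanced than C8-C4. Along the path the bonds change in one stage.

Now turn to S9-C1, the bond at the carbon bearing the ester group, and read C8-C4 beside it: at 74% of the stretch of the path in which the bonds change the electronic energy at B3LYP-D3(BJ)/def2-SVP in the gas phase is 18.1 kcal/mol below the complex of the two partners, with C8-C4 at 1.53 Å (bond order 0.96), S9-C1 at 2.45 Å (0.57).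

Mind you, the point at 74% of that stretch is not the path's end: its energy stands 19.2 kcal/mol above the minimum at the product end of the path. The step as a whole comes with a reaction energy of -37.3 kcal/mol in electronic energy between the minima at the two ends of the path at B3LYP-D3(BJ)/def2-SVP in the gas phase. This step's reaction energy is better taken from ωB97M-V/def2-TZVP, which on the same geometries gives -45.3 kcal/mol.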